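The bonds to be made and broken are read by their atom labels from the reaction as drawn: `CC(=O)[C@@H:6]([CH2:9]c1ccccc1)[O:1][CH:7]=[O:2]>>CC(=O)/[CH:6]=[CH:9]\c1ccccc1.[O:1]=[CH:7][OH:2]`. As drawn, from left to right, this step is an ester pyrolysis (syn elimination of an acid from a carboxylic or carbonic ester). One bond forms, H9-O2, and two break, H9-C9 and C6-O1. Three other bonds change their order as drawn: C9-C6 and O1-C7 each rise to a double bond, and C7-O2 drops to a single bond.

The reactant is a formate ester. Its alcohol carbon, C6, bears one hydrogen, an acetyl group, the ester oxygen O1 and C9, and it is a stereocentre as drawn. C9 is a methylene carbon carrying the phenyl group, H9 and one other hydrogen, which stays in place. In the ester group, O1 joins C6 to C7, C7 bears one hydrogen, and O2 is the doubly bonded oxygen on C7. O2 is the atom that receives H9, and O1 is the atom that parts from C6. The chain of reacting atoms runs from H9 through C9, C6, O1 and C7 to O2. At the saddle point these reacting atoms form a ring of six atoms, with the acetyl carbonyl group s-cis to the forming C9-C6 double bond.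

Two molecules result. One is an enone with the new double bond C9-C6: C6 now bears the acetyl group and one hydrogen, C9 the phenyl group and one hydrogen, and the acetyl and phenyl groups stand on the same side of that double bond as drawn. The other is formic acid, in which O1 is now the doubly bonded oxygen on C7 and O2 carries the former H9.

The geometries come from B3LYP-D3(BJ)/def2-SVP; the barriers, electronic energies in the gas phase, count from the reactant at its lowest located minimum. -2.9 kcal/mol: by so much this step's barrier moves from M06-2X/def2-TZVP, 60.4 kcal/mol, to ωB97M-V/def2-TZVP, 57.5 kcal/mol. For that change the class's median is -2.5 kcal/mol over 151 steps computed alike; eight of ten lie between -2.8 kcal/mol and -1.5 kcal/mol; this step lies under the lower end of that span. The barrier at M06-2X/def2-TZVP with the class's median added came within 1.0 kcal/mol of the barrier at ωB97M-V/def2-TZVP in eight of ten or more of these steps: allow for as much on a next step of the class. On this step itself 60.4 kcal/mol with the median added gives 57.9 kcal/mol, 0.4 kcal/mol from the 57.5 kcal/mol at ωB97M-V/def2-TZVP: within that allowance; that allowance is the span's longer side: a step can lie beyond the nearer end of the span and within the allowance; taken as it is, the barrier at M06-2X/def2-TZVP misses that at ωB97M-V/def2-TZVP by 2.9 kcal/mol; this step is itself among the 151 steps counted.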